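A: Start from the drawn reactant, `C[NH:3]/[N:1]=[CH:7]\[NH2:6]`. N3 carries a methyl group and the hydrogen H3, and it is bonded to N1. N1 is double-bonded to C7, and C7 bears one hydrogen and the amino nitrogen N6.

B: And the products?

A: `[CH-:7]=[N+:1]=[N:3]C` and ammonia, `[NH3:6]`. In the step N3-H3 breaks, N6-H3 forms, and N6-C7 breaks. The amino group takes H3 with it as it leaves.

B: What remains is a chain of N3, N1 and C7, drawn with a positive formal charge on N1 and a negative one on C7. N3-N1 rises to a double bond. Which atoms make up the ring at the saddle point?

A: N3, H3, N6, C7 and N1: the reacting atoms form a ring of five atoms there. The saddle point and the minima on both sides were optimised at B3LYP-D3(BJ)/def2-SVP; each other level is a single point on those structures.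

B: Then the open questions. How high is the barrier at the geometry's own level? What do the other three levels give for it? By how much does each differ from the first?

A: The convention comes before any energy: unless something else is named, an energy here is an electronic energy at B3LYP-D3(BJ)/def2-SVP in the gas phase, and a barrier is counted from the minimum at the reactant end of the path.

B: Good. Barriers, then, level by level.

A: For this step, the barrier in electronic energy above the minimum at the reactant end of the path in the gas phase, always with the saddle point and the minima on both sides as optimised at B3LYP-D3(BJ)/def2-SVP, comes to 54.4 kcal/mol at B3LYP-D3(BJ)/def2-SVP, 54.2 kcal/mol at B3LYP/def2-SVP, 60.5 kcal/mol at M06-2X/def2-TZVP and 59.3 kcal/mol at ωB97M-V/def2-TZVP.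

B: What about the reaction energies?

A: Between reactant and the product pair, the geometry's own level yields a reaction energy of 41.8 kcal/mol in electronic energy between the minima at the two ends of the path at B3LYP-D3(BJ)/def2-SVP in the gas phase. The second level brings a reaction energy of 40.1 kcal/mol in electronic energy between the minima at the two ends of the path at B3LYP/def2-SVP//B3LYP-D3(BJ)/def2-SVP in the gas phase. Next stands a reaction energy of 45.9 kcal/mol in electronic energy between the minima at the two ends of the path at M06-2X/def2-TZVP//B3LYP-D3(BJ)/def2-SVP in the gas phase. The fourth level has a reaction energy of 46.7 kcal/mol in electronic energy between the minima at the two ends of the path at ωB97M-V/def2-TZVP//B3LYP-D3(BJ)/def2-SVP in the gas phase.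

B: Now the shifts of the barrier against the geometry's own level, in that order.

A: In electronic energy in the gas phase, the change from B3LYP-D3(BJ)/def2-SVP to B3LYP/def2-SVP//B3LYP-D3(BJ)/def2-SVP moves the barrier, counted from the minimum at the reactant end of the path, by 0.2 kcal/mol, which counts as about the same.

B: And the two levels with the other basis set?

A: In electronic energy in the gas phase, the change from B3LYP-D3(BJ)/def2-SVP to M06-2X/def2-TZVP//B3LYP-D3(BJ)/def2-SVP raises the barrier, counted from the minimum at the reactant end of the path, by 6.1 kcal/mol. For the remaining level, in electronic energy in the gas phase, the change from B3LYP-D3(BJ)/def2-SVP to ωB97M-V/def2-TZVP//B3LYP-D3(BJ)/def2-SVP raises the barrier, counted from the minimum at the reactant end of the path, by 4.9 kcal/mol.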